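In `CC[C:5]#[N+:9][CH2-:1].C=[C:2]=[CH2:8]>>C=[C:2]1[C:5](CC)=[N:9][CH2:1][CH2:8]1`, two bonds have to be made, C5-C2 and C1-C8, and none is drawn as broken. The step drawn here, read from left to right, is a 1,3-dipolar cycloaddition of a nitrile ylide to an alkene. The ylide `[CH2-:1][N+:9]#[C:5]CC` carries its negative formal charge on the methylene carbon C1, which is bonded to the positively charged nitrogen N9; N9 is triply bonded to C5, and C5 bears an ethyl group. The other reactant, allene `C=[C:2]=[CH2:8]`, has a central carbon C2 doubly bonded to two methylene ends, one of which is C8. The product `C=[C:2]1[CH2:8][CH2:1][N:9]=[C:5]1CC` contains a new five-membered ring of C2, C5, N9, C1 and C8, and both formal charges are gone. C2-C8 drops to a single bond, and C2 now bears an exocyclic methylene group. C5 is doubly bonded to the ring nitrogen, and C1 and C8 are ring methylene groups. Barriers from the separated molecules, in electronic energy, in the gas phase, on geometries optimised at B3LYP-D3(BJ)/def2-SVP. At M06-2X/def2-TZVP this step's barrier is 8.0 kcal/mol, at ωB97M-V/def2-TZVP 7.8 kcal/mol: a move by -0.2 kcal/mol. Computed alike, 250 steps of its class show a median move of -0.2 kcal/mol; the middle eight tenths reach from -0.5 kcal/mol to +0.1 kcal/mol: this step lies inside that span. At -0.2 kcal/mol the class's median move adds little, so the allowance matters most; on a next step computed alike the M06-2X/def2-TZVP barrier and the class's median together estimate the barrier that ωB97M-V/def2-TZVP would give, allowance 0.3 kcal/mol: no fewer than eight of ten counted steps lay within the allowance. With no median added, this step's two barriers, 8.0 kcal/mol and 7.8 kcal/mol, are 0.2 kcal/mol apart; the sum with the median is 7.8 kcal/mol, 0.0 kcal/mol the distance left: within the allowance. This step belongs to the 250 steps counted.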